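The bonds to be made and broken are read off the step as drawn, `CCC[C:3]([C-:6](S(C)(=O)=O)[N+:7](C)=[CH2:2])=[O:9]>>CCC[C:3]1=[C:6](S(C)(=O)=O)[N:7](C)[CH2:2][O:9]1`. The step drawn here, read from left to right, is a ring closure of an acyl azomethine ylide to a 4-oxazoline. One bond is new on the product side, C2-O9, and no pair of atoms bonded in the reactant is parted in the product. The reactant is an open chain with two formal charges on neighbouring atoms, the negative one on C6 and the positive one on N7. C2 is a methylene end, and O9 is the oxygen of a carbonyl group at C3. In the reactant, N7-C2 and C3-O9 are drawn as double bonds and C6-C3 as a single bond. C6 bears a methylsulfonyl group, C3 a propyl chain and N7 a methyl group. The product carries no formal charge. It is a five-membered ring with one oxygen and one nitrogen in it. N7-C2 drops to a single bond, and the positive charge on N7 is gone. C3-O9 drops to a single bond, which leaves O9 bonded to both C3 and C2. C6-C3 rises to a double bond, and the negative charge on C6 is gone. Both reaction energies are differences between the reactant and the product, each at its lowest located minimum, product side less reactant side; the geometries, the harmonic frequencies and the energies all come from one level, B3LYP-D3(BJ)/def2-SVP in the gas phase; in this class one molecule becomes another. For this step the calculation gives a reaction energy of -12.5 kcal/mol in electronic energy and of -11.1 kcal/mol with zero-point energy: its correction is +1.4 kcal/mol. The correction is a change in zero-point energy, the energy that every vibration keeps even at absolute zero: no molecule is gained or lost here, so the correction reflects stiffer or softer vibrations, not more or fewer of them. Over all 17,607 computed steps in which one molecule becomes another, whatever their class, none larger than 26 non-hydrogen atoms, the middle one of the corrections is 0.0 kcal/mol; four in five stay between -0.9 kcal/mol and +1.9 kcal/mol; for a step whose class is not counted, that gives the rule by the count of molecules: the electronic reaction energy as it stands, margin 1.9 kcal/mol. In this class by itself 55 steps are counted: a median correction of +1.1 kcal/mol, with four in five from +0.9 kcal/mol to +1.3 kcal/mol; this step's own correction lies over that range. Knowing the class sharpens the estimate: add 1.1 kcal/mol to the electronic reaction energy of a further step to reach the one with zero-point energy, margin 0.2 kcal/mol, that range's farthest reach from its median, which covers at least four in five of the counted steps; both margins are on the correction between the two kinds of energy, neither on the level's own error. This step by the count of molecules: -12.5 kcal/mol unchanged, against -11.1 kcal/mol from the calculation, a gap of 1.4 kcal/mol, inside the count's margin of 1.9 kcal/mol. The class's rule, worked likewise: -12.5 kcal/mol plus 1.1 kcal/mol gives -11.4 kcal/mol, and that lies 0.3 kcal/mol from the computed -11.1 kcal/mol, outside the class's margin of 0.2 kcal/mol; of the two the class's rule lands nearer.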